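`C[Si](C)(C)C[C@H:5]1[CH:3]=[CH:7][C:8]1=O>>C[Si](C)(C)C/[CH:5]=[CH:3]/[CH:7]=[C:8]=O`

`O=[C:8]1[CH:7]=[CH:3][C@H:5]1c1cccnc1>>O=[C:8]=[CH:7]/[CH:3]=[CH:5]/c1cccnc1`

One class holds both reactions shown: taken from left to right as drawn, either one is an electrocyclic ring opening of a cyclobutenone to a vinylketene.

The single change between the two structures is the group on C5: a (trimethylsilyl)methyl group in the (trimethylsilyl)methyl member, a 3-pyridyl group in the 3-pyridyl member. On the left-hand side of each reaction stands a four-membered ring ketone with one carbon-carbon double bond in the ring. Its ring atoms run C5, C3, C7, C8, and C8 carries the carbonyl oxygen. On the right-hand side stands an open chain of these four carbons, with C5 at one end and C8 and its oxygen at the other. C8-C5 breaks. C3-C5 and C8-C7 are double bonds on the right-hand side and single bonds on the left-hand side, and C7-C3 drops to a single bond. On both sides the group sits directly on C5, an atom whose bonds change: on the left-hand side at a ring carbon, on the right-hand side at the chain end. In the (trimethylsilyl)methyl member a methylene carbon is bonded to C5, and the silicon stands on that methylene carbon, two bonds from C5. In the 3-pyridyl member a carbon of the pyridine ring is bonded to C5, and the ring nitrogen stands three bonds from C5.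

Lower means further towards the negative; at 1.0 kcal/mol or less apart, two reaction energies are too close to call; right-hand side less left-hand side, taken between the reactant and the product, each at its lowest located minimum: that is either member's reaction energy; structures are not part of the comparison: reactants and products are the gas-phase ones in both media; what is compared throughout is the electronic reaction energy at B3LYP-D3(BJ)/def2-SVP.

In the gas phase the (trimethylsilyl)methyl member shows a reaction energy of -6.0 kcal/mol, the 3-pyridyl member one of -10.8 kcal/mol; the 3-pyridyl member's reaction energy is the lower of the two, by 4.8 kcal/mol.

The reaction energies in a conductor-like polarizable continuum model of toluene are -5.5 kcal/mol (the (trimethylsilyl)methyl member) and -10.1 kcal/mol (the 3-pyridyl member); the 3-pyridyl member's reaction energy is the lower of the two, by 4.6 kcal/mol.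

The difference, the 3-pyridyl member's reaction energy less the (trimethylsilyl)methyl member's, is what a formal exchange would cost or give: the 3-pyridyl member's reaction forwards together with the (trimethylsilyl)methyl member's backwards.

As the medium changes, the (trimethylsilyl)methyl member's reaction energy shifts by +0.5 kcal/mol, the 3-pyridyl member's by +0.7 kcal/mol; the difference reads -4.8 kcal/mol in the gas phase and -4.6 kcal/mol in the conductor-like model of toluene and so changes by 0.2 kcal/mol.

From 256 reactions of this class 275 pairs were formed and counted: one reaction energy shifts by 1.0 kcal/mol and a pair's difference by 0.3 kcal/mol (median sizes); in eight pairs out of ten the difference changes by 0.5 kcal/mol at most; ranking is possible in the gas phase for 198 pairs: in the conductor-like model of toluene the ranking comes out the same in 188, opposite in none, too close to call in 10; this pair is part of that count.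

If the pair is a new one of this class, carry the difference in the gas phase over unchanged; eight times out of ten the difference in the conductor-like model of toluene lies within 0.5 kcal/mol of that; the lower member stays the lower in 188 of 198 pairs that can be ranked; for a single reaction energy the median shift is 1.0 kcal/mol, two times the difference's 0.3 kcal/mol or more; what is measured is the change of medium, not the error of the continuum model.

Held against that rule, this pair's difference changes by 0.2 kcal/mol, within the rule's 0.5 kcal/mol; the 3-pyridyl member stays the lower member, in the gas phase and in the conductor-like model of toluene.

How often such an estimate holds was counted on some computed cases of the class; for further cases it may hold less often.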